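`COC(=O)C[N+:4](=[CH2:3])[O-:1].O=C1OC[CH:2]=[CH:8]1`

As drawn, the alkene carbons of `O=C1[CH:8]=[CH:2]CO1` each carry one hydrogen and one ring atom: C8 is bonded to the lactone carbonyl carbon, and C2 is bonded to the ring methylene next to the ring oxygen. The other partner is a nitrone whose carbon end, C3, is a plain methylene and whose oxygen end, O1, bears no group. Between these two ends stands N4, and N4 holds the one group that varies.

The (methoxycarbonyl)methyl member is drawn as `COC(=O)C[N+:4](=[CH2:3])[O-:1].O=C1OC[CH:2]=[CH:8]1>>COC(=O)C[N:4]1[CH2:3][C@H:8]2C(=O)OC[C@H:2]2[O:1]1`. Two bonds form, C3-C8 and O1-C2, in the same step. C3-N4 drops to a single bond, and C8-C2 drops to a single bond. The drawn product holds a new ring of five atoms, fused to the lactone ring at two neighbouring carbons.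

The other three nitrones are `[CH2:3]=[N+:4]([O-:1])CC` for the ethyl member, `C=CC[N+:4](=[CH2:3])[O-:1]` for the allyl member and `[CH2:3]=[N+:4]([O-:1])c1ccccc1` for the phenyl member. In all four, the varied group is bonded to neither C3 nor O1; it sits on the atom that links them. The drawn nitrones fall into two groups. In the ethyl, allyl and (methoxycarbonyl)methyl members, N4 is bonded to a methylene carbon. From that carbon the ethyl group ends in a methyl carbon, the allyl group continues to a carbon-carbon double bond, and the (methoxycarbonyl)methyl group continues to an ester carbonyl. In the phenyl member, N4 is bonded directly to a carbon of the benzene ring.

The forecaster reasoned that the filled orbital of the nitrone would meet the empty orbital of the alkene as the main interaction. The forecaster argued that a nitrone richer in electrons should have a lower barrier, and that withdrawal from nitrogen or delocalization of the dipole should raise it. The forecaster expected the lowest barrier for the ethyl group as a plain electron donor. The allyl member should stand just above it, since its remote double bond should withdraw slightly. The forecaster expected a clearly higher barrier for the (methoxycarbonyl)methyl member from the inductive pull of its ester. The phenyl member should have the highest barrier of all, somewhat above the ester case. The forecaster reasoned that conjugation with the nitrone would stabilize the reactant, and that part of this gain would be lost as nitrogen pyramidalized.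

Energies now enter, and energies are given in electronic energy at ωB97M-V/def2-TZVP//B3LYP-D3(BJ)/def2-SVP in the gas phase, unless something else is named, and a barrier is counted from the separated molecules. The blind forecast that the barriers would rise in the order the ethyl member, the allyl member, the (methoxycarbonyl)methyl member and the phenyl member does not hold: in rising order of the barrier in electronic energy above the separated molecules at ωB97M-V/def2-TZVP//B3LYP-D3(BJ)/def2-SVP in the gas phase: the phenyl member, 4.2 kcal/mol; the (methoxycarbonyl)methyl member, 6.3 kcal/mol, and the allyl member, 6.4 kcal/mol, about the same; the ethyl member, 7.6 kcal/mol. Across the four nitrones the calculation gives a range of 3.4 kcal/mol between the lowest and the highest value of the barrier in electronic energy above the separated molecules at ωB97M-V/def2-TZVP//B3LYP-D3(BJ)/def2-SVP in the gas phase in the series.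

Now the reaction energies. The calculation assigns a reaction energy of -36.2 kcal/mol in electronic energy between the separate, relaxed molecules of the two sides at ωB97M-V/def2-TZVP//B3LYP-D3(BJ)/def2-SVP in the gas phase for the (methoxycarbonyl)methyl member. Alongside it stands a reaction energy of -34.7 kcal/mol in electronic energy between the separate, relaxed molecules of the two sides at ωB97M-V/def2-TZVP//B3LYP-D3(BJ)/def2-SVP in the gas phase for the ethyl member. Then comes a reaction energy of -35.0 kcal/mol in electronic energy between the separate, relaxed molecules of the two sides at ωB97M-V/def2-TZVP//B3LYP-D3(BJ)/def2-SVP in the gas phase for the allyl member. The fourth entry is a reaction energy of -37.2 kcal/mol in electronic energy between the separate, relaxed molecules of the two sides at ωB97M-V/def2-TZVP//B3LYP-D3(BJ)/def2-SVP in the gas phase for the phenyl member. Does the reaction energy go along with the barrier here?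

Among the four members, in every pair that differs in both, the lower barrier in electronic energy above the separated molecules at ωB97M-V/def2-TZVP//B3LYP-D3(BJ)/def2-SVP in the gas phase goes with the lower reaction energy between the separate, relaxed molecules of the two sides; in two further pairs the barrier differs though the reaction energy does not.

The geometry at the transition state comes next, beginning with the two new bonds. The optimised structures have 2.19 Å for C3-C8 and 2.03 Å for O1-C2 at the transition state of the (methoxycarbonyl)methyl member, and 2.19 Å for C3-C8 and 2.00 Å for O1-C2 at the transition state of the ethyl member. The remaining two nitrones give 2.19 Å for C3-C8 and 2.01 Å for O1-C2 at the transition state of the allyl member, and 2.21 Å for C3-C8 and 2.06 Å for O1-C2 at the transition state of the phenyl member.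

Bond order offers a second measure of these saddle points, and bond orders are Wiberg bond orders in the IAO basis, at B3LYP-D3(BJ)/def2-SVP. C3-C8 has made 37% of its change in bond order at the transition state of the (methoxycarbonyl)methyl member, and O1-C2 has made 40% of its change in bond order. Next, C3-C8 has made 39% of its change in bond order at the transition state of the ethyl member, and O1-C2 has made 43% of its change in bond order. Then C3-C8 has made 39% of its change in bond order at the transition state of the allyl member, and O1-C2 has made 42% of its change in bond order. For the nitrone with the benzene ring on N4, C3-C8 has made 37% of its change in bond order at the transition state of the phenyl member, and O1-C2 has made 38% of its change in bond order.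

Set against each other within one member, the two new bonds compare as follows. At the transition state of the (methoxycarbonyl)methyl member, O1-C2 and C3-C8 are about equally far along, and O1-C2 and C3-C8 are about equally far along at the transition state of the ethyl member. In the same way, at the transition state of the allyl member, O1-C2 and C3-C8 are about equally far along, and at the transition state of the phenyl member, O1-C2 and C3-C8 are about equally far along.

The place of each saddle point on its path remains to be stated. The transition state of the (methoxycarbonyl)methyl member is early, and the transition state of the phenyl member is early. By the same measure, the transition state of the ethyl member is central, and the transition state of the allyl member is central.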